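`C[S@@:5](=O)[O:1][CH2:4][C:7](c1ccccc1Cl)=[CH2:2]`

At the saddle point of this step the reacting atoms S5, O1, C4, C7 and C2 form a ring of five atoms. The reaction as drawn is `C[S@@:5](=O)[O:1][CH2:4][C:7](c1ccccc1Cl)=[CH2:2]>>C[S@:5](=O)([CH2:2][C:7](c1ccccc1Cl)=[CH2:4])=[O:1]`. The step drawn here, read from left to right, is a [2,3] rearrangement of an allyl sulfinate to an allyl sulfone.

On the left, the sulfur S5 carries a methyl group, a terminal oxygen and O1, and O1 leads through the methylene carbon C4 to C7. C7 bears a benzene ring with a chlorine substituent and is joined by a double bond to the methylene carbon C2. On the right, S5 is bonded to C2, and O1 has become a second terminal oxygen on sulfur. The sulfur of the left side has three neighbours, that of the right side four. Reading the two sides against each other, C2-S5 forms and C4-O1 breaks. C7-C4 rises to a double bond, C2-C7 drops to a single bond, and O1-S5 rises to a double bond. The methyl group, the original terminal oxygen and the benzene ring keep their bonds as drawn.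

The saddle point and the minima on both sides were optimised at B3LYP-D3(BJ)/def2-SVP, the geometry's own level. Three further levels, B3LYP/6-31G(d), PBE0-D3(BJ)/def2-SVP and ωB97X-D/def2-TZVP, enter as single points on those geometries. Three questions are open. How high is the barrier of this step at the level of the optimisation? Which way does each single point shift that barrier, and by how much? What reaction energy belongs to each level?

Energies are given in electronic energy at B3LYP-D3(BJ)/def2-SVP in the gas phase, unless something else is named, and a barrier is counted from the reactant at its lowest located minimum.

For the first of the three single points, in electronic energy in the gas phase, the change from B3LYP-D3(BJ)/def2-SVP to B3LYP/6-31G(d)//B3LYP-D3(BJ)/def2-SVP lowers the barrier, counted from the reactant at its lowest located minimum, by 1.5 kcal/mol. For the second, in electronic energy in the gas phase, the change from B3LYP-D3(BJ)/def2-SVP to PBE0-D3(BJ)/def2-SVP//B3LYP-D3(BJ)/def2-SVP raises the barrier, counted from the reactant at its lowest located minimum, by 1.3 kcal/mol. For the third, in electronic energy in the gas phase, the change from B3LYP-D3(BJ)/def2-SVP to ωB97X-D/def2-TZVP//B3LYP-D3(BJ)/def2-SVP raises the barrier, counted from the reactant at its lowest located minimum, by 1.7 kcal/mol.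

Now the barriers themselves, in the same order of levels, beginning with the optimisation. The step from `C=C(CO[S@@](C)=O)c1ccccc1Cl` to `C=C(CS(C)(=O)=O)c1ccccc1Cl` carries a barrier of 35.9 kcal/mol in electronic energy above the reactant at its lowest located minimum at B3LYP-D3(BJ)/def2-SVP in the gas phase. The first single point assigns it a barrier of 34.4 kcal/mol in electronic energy above the reactant at its lowest located minimum at B3LYP/6-31G(d)//B3LYP-D3(BJ)/def2-SVP in the gas phase. The second yields a barrier of 37.2 kcal/mol in electronic energy above the reactant at its lowest located minimum at PBE0-D3(BJ)/def2-SVP//B3LYP-D3(BJ)/def2-SVP in the gas phase. For the third, the calculation has a barrier of 37.6 kcal/mol in electronic energy above the reactant at its lowest located minimum at ωB97X-D/def2-TZVP//B3LYP-D3(BJ)/def2-SVP in the gas phase.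

The reaction energies are a separate quantity, and they come in the same order. The optimisation level yields a reaction energy of 2.3 kcal/mol in electronic energy between the separate, relaxed molecules of the two sides at B3LYP-D3(BJ)/def2-SVP in the gas phase. The first single point has a reaction energy of -0.5 kcal/mol in electronic energy between the separate, relaxed molecules of the two sides at B3LYP/6-31G(d)//B3LYP-D3(BJ)/def2-SVP in the gas phase. The second comes to a reaction energy of -1.7 kcal/mol in electronic energy between the separate, relaxed molecules of the two sides at PBE0-D3(BJ)/def2-SVP//B3LYP-D3(BJ)/def2-SVP in the gas phase. The third single point gives a reaction energy of -13.4 kcal/mol in electronic energy between the separate, relaxed molecules of the two sides at ωB97X-D/def2-TZVP//B3LYP-D3(BJ)/def2-SVP in the gas phase.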